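The reaction as drawn is `C[C@]1(CCO)[O:5][CH2:6]1>>C[C@]1(CCO)[O+:5]=[C-:6]1.[H][H]`. The reactant `C[C@@]1(CCO)[CH2:6][O:5]1` is an oxirane, a three-membered ring made of O5, C6 and one unlabelled carbon. C6 is the methylene end of that ring: it bears the hydrogens H6a and H6b and is bonded to O5 and to the unlabelled carbon. That unlabelled carbon is quaternary, bearing a methyl group and a two-carbon chain that ends in a hydroxyl group, and it closes the ring through its bonds to O5 and C6. The methyl group and the chain stand on this ring carbon, next to both reacting ring atoms, and they hold no labelled atom. This step takes place at C6 and O5. The steps of its class are taken from two public data sets and computed anew: those in which the same pattern of bonds between the same elements forms, breaks and changes in order.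

Two bonds break in this step, both at C6: C6-H6a and C6-H6b. One bond forms, H6a-H6b, and it joins the two hydrogens that C6 bore into dihydrogen, `[H][H]`. C6-O5 rises to a double bond. At the saddle point C6, H6a and H6b form a three-membered ring of reacting atoms, and C6-O5 stands outside that ring. The quaternary ring carbon, its methyl group and its chain pass through the step with their bonds as drawn. What is new in the product `C[C@@]1(CCO)[C-:6]=[O+:5]1` is the double bond between O5 and C6 inside the oxirane-derived ring: O5 now bears a formal positive charge, and C6 bears a formal negative charge and no hydrogen.

Electronic energies in the gas phase, barriers from the minimum at the reactant end of the path; both levels on geometries from B3LYP-D3(BJ)/def2-SVP. The barrier of this step: 99.2 kcal/mol at M06-2X/def2-TZVP; 96.2 kcal/mol at ωB97M-V/def2-TZVP; the move, -3.0 kcal/mol. The 75 steps of its class computed alike show -2.8 kcal/mol in the median for that change, eight of ten between -3.0 kcal/mol and -2.5 kcal/mol: this step lies at the lower edge of that span. In eight of ten or more of these steps the class's median, added to the barrier at M06-2X/def2-TZVP, gave the barrier at ωB97M-V/def2-TZVP to within 0.3 kcal/mol: on a next step of the class computed alike allow for that much. On this step itself 99.2 kcal/mol with the median added gives 96.4 kcal/mol, 0.2 kcal/mol from the 96.2 kcal/mol at ωB97M-V/def2-TZVP: within that allowance; with nothing added the two barriers lie 3.0 kcal/mol apart; this step is one of the 75 steps counted.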